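Take the drawing first: `Brc1ccc(C[C:5]#[CH:8])cc1.C[S:4][OH:9]>>C[S@:4](/[CH:8]=[CH:5]/Cc1ccc(Br)cc1)=[O:9]`. What sits on the reacting atoms? C8 is the terminal carbon of the triple bond and carries one hydrogen. C5, its neighbour, carries a methylene group, which leads on to a benzene ring with a bromine at the opposite position. In the other molecule, S4 carries a methyl group and O9, and O9 carries H9. Reading across the arrow, you see that C5-H9 forms, C8-S4 forms and O9-H9 breaks.

As drawn, from left to right, this step is a syn addition of a sulfenic acid to an alkyne over five centres, giving the vinyl sulfoxide.

How high is the barrier of this step? Which kind of energy do you quote, and from which zero do you count? Start by fixing the terms: the level here is ωB97M-V/def2-TZVP//B3LYP-D3(BJ)/def2-SVP in the gas phase and the kind of energy electronic energy, save where another is named; a barrier is measured from the separated molecules. On that footing, the calculation gives a barrier of 15.5 kcal/mol above the separated molecules, in electronic energy at ωB97M-V/def2-TZVP//B3LYP-D3(BJ)/def2-SVP in the gas phase.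

Now walk along the kinds of energy. What does zero-point energy do? You arrive at a barrier of 14.4 kcal/mol above the separated molecules, in electronic energy with zero-point energy at ωB97M-V/def2-TZVP//B3LYP-D3(BJ)/def2-SVP in the gas phase. Next in line stands a barrier of 13.7 kcal/mol above the separated molecules, in enthalpy at ωB97M-V/def2-TZVP//B3LYP-D3(BJ)/def2-SVP in the gas phase. The step to free energy brings you to a barrier of 27.5 kcal/mol above the separated molecules, in free energy (harmonic, 1 atm) at ωB97M-V/def2-TZVP//B3LYP-D3(BJ)/def2-SVP in the gas phase.

What about the soft vibrations? The treatment of low modes after Grimme gives each vibration an entropy between that of a harmonic oscillator and that of a free rotor, closer to the rotor the softer the vibration, and it leaves zero-point energy and enthalpy harmonic. With that treatment, you have a barrier of 27.9 kcal/mol above the separated molecules, in free energy (low modes after Grimme, 1 atm) at ωB97M-V/def2-TZVP//B3LYP-D3(BJ)/def2-SVP in the gas phase. Change the standard state, and the two free energies become a barrier of 25.6 kcal/mol above the separated molecules, in free energy (harmonic, 1 M) at ωB97M-V/def2-TZVP//B3LYP-D3(BJ)/def2-SVP in the gas phase and a barrier of 26.0 kcal/mol above the separated molecules, in free energy (low modes after Grimme, 1 M) at ωB97M-V/def2-TZVP//B3LYP-D3(BJ)/def2-SVP in the gas phase.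

From where do you count? So far the zero has been the separated molecules. The two partners also form a complex at the reactant end of the path, and the calculation places the saddle point at a barrier of 22.8 kcal/mol above the complex of the two partners, in electronic energy at ωB97M-V/def2-TZVP//B3LYP-D3(BJ)/def2-SVP in the gas phase. In free energy you get a barrier of 21.9 kcal/mol above the complex of the two partners, in free energy (harmonic, 1 atm) at ωB97M-V/def2-TZVP//B3LYP-D3(BJ)/def2-SVP in the gas phase. How far apart do the two zeros lie? Counted from the complex of the two partners the barrier in electronic energy at B3LYP-D3(BJ)/def2-SVP in the gas phase is 11.3 kcal/mol higher than counted from the separated molecules. One caution: in a basis of this size each partner borrows the other's basis functions once the two are close, which lowers the complex and the transition state by a few kcal/mol against the separated molecules (basis-set superposition).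

Where does the step lead? The path shows a reaction energy of -24.0 kcal/mol between the minima at the two ends of the path, in electronic energy at ωB97M-V/def2-TZVP//B3LYP-D3(BJ)/def2-SVP in the gas phase. The step also has a reaction energy of -15.2 kcal/mol between the minima at the two ends of the path, in electronic energy at B3LYP-D3(BJ)/def2-SVP in the gas phase.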